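The hydrogen member: `COC[NH2+:8][BH3-:5].[CH2:6]=[O:3]>>COC[NH:8][BH2:5].[CH3:6][OH:3]`. The methyl member: `COC[NH2+:8][BH3-:5].C[CH:6]=[O:3]>>COC[NH:8][BH2:5].C[CH2:6][OH:3]`. The two reactions shown share their class: either one, taken from left to right as drawn, is a transfer of two hydrogens from an amine borane to a carbonyl group.

The single change between the two structures is the group on C6: a hydrogen atom in the hydrogen member, a methyl group in the methyl member. The left-hand side of each reaction holds two molecules. One is the amine borane, with H8 on N8, H5 on B5, and a methoxymethyl group on N8; the other is the carbonyl compound, with its double bond C6-O3. The right-hand side holds a boron-nitrogen molecule that has neither H8 nor H5, and an alcohol. In both reactions H8-O3 and H5-C6 are new bonds, H8-N8 and B5-H5 are lost, and C6-O3 drops to a single bond. The formal charges on N8 and B5 are gone on the right-hand side. On the left-hand side the changed group sits on C6, an atom whose bonds change, next to O3; on the right-hand side it sits on the same atom, now bonded to H5 as well.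

For both members the reaction energy is taken between the separate, relaxed molecules of the two sides, right-hand side less left-hand side; only the kind of energy changes; level and medium stay B3LYP-D3(BJ)/def2-SVP and the gas phase; which member has the lower, that is the more negative, reaction energy is said only for differences above 1.0 kcal/mol; neither kind of energy has structures of its own: structures and harmonic frequencies are those of B3LYP-D3(BJ)/def2-SVP; the zero-point-corrected energy of a molecule is its electronic energy together with what its harmonic vibrations hold at absolute zero. Taken in electronic energy, the reaction energy is -26.6 kcal/mol in the hydrogen member's case and -21.1 kcal/mol in the methyl member's, so that the hydrogen member lies 5.5 kcal/mol lower. The reaction energies in the zero-point-corrected energy are -24.5 kcal/mol (the hydrogen member) and -19.0 kcal/mol (the methyl member), so that the hydrogen member lies 5.5 kcal/mol lower. Subtracting the hydrogen member's reaction energy from the methyl member's gives the energy of a formal exchange: the methyl member's reaction forwards, the hydrogen member's backwards. The step from electronic energy to the zero-point-corrected energy changes the reaction energy of the hydrogen member by +2.1 kcal/mol and that of the methyl member by +2.1 kcal/mol: the difference stays at +5.5 kcal/mol, the same to the tenth. From 249 reactions of this class 271 pairs were formed and counted: a reaction energy shifts by 1.5 kcal/mol in the median, a difference by 0.2 kcal/mol (sizes only); eight in ten differences change by 0.4 kcal/mol at most; a lower member can be named in electronic energy in 198 pairs: in the zero-point-corrected energy the same member is lower in 186, the other in none, and the call is too close in 12; that count includes this pair. On a further pair from this class, the difference in electronic energy is kept as the estimate in the zero-point-corrected energy, with 0.4 kcal/mol either way covering eight cases out of ten; in 186 of the 198 ranked pairs the lower member stays the same; the 0.2 kcal/mol of a difference compares with 1.5 kcal/mol for a reaction energy on its own: at least double; the accuracy of the harmonic treatment is not what these counts test. In this pair the difference is the same to the tenth at both settings, within the rule's 0.4 kcal/mol; the ranking is the same both times: the hydrogen member lies lower in electronic energy and in the zero-point-corrected energy.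

How often such an estimate holds was counted on some computed cases of the class; for further cases it may hold less often.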